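`[CuH:1]<-1<-2(<-[CH:3](=[CH2:2]2)CN2C(/C(=C/c3ccccn3)NC2=S)=O)<-[P](C)(CCC[P]1(C)C)C`

Your organic partner is an allyl arm, and its alkene carbons C2 and C3 sit side-on on Cu1. That arm hangs on a ring nitrogen lying between a carbonyl and a thiocarbonyl, and the same ring carries an exocyclic alkene that ends in an aromatic ring with one nitrogen. Look at the step: `[CuH:1]<-1<-2(<-[CH:3](=[CH2:2]2)CN2C(/C(=C/c3ccccn3)NC2=S)=O)<-[P](C)(CCC[P]1(C)C)C>>[Cu:1]<-1(<-[P](C)(CCC[P]1(C)C)C)[CH2:2][CH2:3]CN1C(=O)/C(NC1=S)=C/c1ncccc1`.

The step is the shift of a hydride from copper to the inner carbon of a bound alkene. What else is on the metal? At the start Cu1 carries bis(dimethylphosphino)propane, and H1 sits on Cu1 as well. What came before this complex? This is a single step of the cycle, from a complex treated as formed. Which atoms move? In the drawing C3-H1 forms, and Cu1-H1 and Cu1-C3 break. In the end drawing, C2 is bonded to Cu1 as a copper alkyl, both phosphorus atoms stay on Cu1, and C3 carries the former H1 along with the arm.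

Two questions stay open on the page. Who decided which alkene carbon takes H1? The drawing set the direction of addition, the calculation did not find it, and the direction with Cu1 on C3 is not covered here. Did anything else in the molecule get a turn? No other reactive group of the molecule was examined.

Both geometries and energies were produced by a neural network potential named OrbMol v2; the potential was trained to reproduce ωB97M-V/def2-TZVPD, and geometries and energies carry a correction from a small network, which learned at that level from related steps but from none that leave copper on the end carbon. Which spin state are you reading? All three points were computed as singlets.

Now follow the atoms, starting with what ties H1 and C3 to copper. Cu1-H1 goes from 1.59 Å in the reactant form to 1.61 Å in the transition structure, and Cu1-C3 goes from 2.18 Å in the reactant form to 2.10 Å at the transition state. What about the bond being made? C3-H1 measures 1.63 Å at the transition state. What does the alkene do meanwhile? In the reactant form C3-C2 is 1.36 Å, at the transition state 1.42 Å. And the product form? Bond lengths at the end are not given, as too few were checked.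

What does all of this cost? The zero is the starting minimum, in gas-phase electronic energy. From the starting complex you climb a 9.1 kcal/mol barrier. One starting conformer lies behind the barrier. What lies on the far side? Counted from the start, the final form is 13.2 kcal/mol lower. The copper alkyl then faces a return barrier of 22.3 kcal/mol. One last caution for your reading of these energies: the electronic energies contain no zero-point energy, while a hydrogen moves in this step.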